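In the reaction `C/[CH:6]=[CH:2]\O.C=[C:9](C)[NH:7]N>>C=[C:9](C)[C@H:6](C)[C@H:2](O)[NH:7]N`, a hydroxyl group sits on C2 and a methyl group on C6. The steps of one class all share one pattern of changing bonds between the same elements; in this step a carbon-carbon bond forms, a carbon-nitrogen bond forms, a carbon-nitrogen bond breaks and a carbon-carbon double bond becomes a single bond; the members are steps that start from two molecules, taken from a public data set and computed anew. The sorting looks at the changing bonds and at which of them share an atom, at nothing beyond in the molecules; the members hold up to 10 non-hydrogen atoms. The first molecule is an enol: its carbon-carbon double bond joins C2 and C6, the hydroxyl and methyl groups are drawn cis across it, and each of these two carbons bears one hydrogen. The second molecule is an alkenyl hydrazine: C9 bears a methyl group, a methylene end joined to it by a double bond, and N7. N7 carries one hydrogen and a terminal amino group. In the same step C9-C6 forms, N7-C2 forms, N7-C9 breaks and C2-C6 drops to a single bond. At the saddle point the reacting atoms C9, C6, C2 and N7 form a ring of four atoms. In the product C6 bears the methyl group, a hydrogen and the alkenyl carbon C9, C2 bears the hydroxyl group, a hydrogen and N7, and both carbons are stereocentres as drawn. Both barriers are electronic energies in the gas phase, counted from the separated molecules, on geometries from B3LYP-D3(BJ)/def2-SVP. At B3LYP-D3(BJ)/def2-SVP this step's barrier is 57.7 kcal/mol, at ωB97M-V/def2-TZVP 61.7 kcal/mol: a move by +4.0 kcal/mol. Of its class 217 steps are computed alike: for them that move has a median of +3.7 kcal/mol, and eight of ten lie between +2.1 kcal/mol and +5.5 kcal/mol: this step lies inside that span. What carries over to a next step computed alike is the barrier at B3LYP-D3(BJ)/def2-SVP plus the class's median, with an allowance of 1.8 kcal/mol, as an estimate of the barrier at ωB97M-V/def2-TZVP: eight of ten or more of the counted steps lay inside. Taken as it is, this step's barrier at B3LYP-D3(BJ)/def2-SVP misses the one at ωB97M-V/def2-TZVP by 4.0 kcal/mol; once the median is added the distance is 0.3 kcal/mol (the sum: 61.4 kcal/mol): within the allowance. This step belongs to the 217 steps counted.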